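`COc1cccc(C[S:1][O:4][CH2:9][C:5]#[CH:3])c1`

C3-S1 has to be made and C9-O4 has to be broken, in `COc1cccc(C[S:1][O:4][CH2:9][C:5]#[CH:3])c1>>COc1cccc(C[S@@:1]([CH:3]=[C:5]=[CH2:9])=[O:4])c1`. As drawn, from left to right, this step is a [2,3]-sigmatropic rearrangement of a propargylic sulfenate to an allenyl sulfoxide.

Notes on the reactant. S1 carries two single bonds: one to O4 and one to an unlabelled methylene carbon, which links it to a benzene ring. That ring has a methoxy group meta to the methylene, and neither the ring nor the methoxy group is among the reacting atoms. Going the other way from S1, the chain runs through O4 to C9, a methylene carbon, and on to C5. C5 is joined to C3 by a triple bond. C3 is the terminal alkyne carbon and carries one hydrogen, while C5 carries none. The chain S1, O4, C9, C5, C3 has S1 and C3 as its two ends, and these two atoms share no bond in the reactant.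

At the saddle point the reacting atoms form a ring of five atoms. Three more bonds change besides the one made and the one broken. O4-S1 rises to a double bond. C5-C9 rises to a double bond. C3-C5, drawn triple in the reactant, is drawn double in the product.

New in the product: S1 now bears a doubly bonded oxygen, C3 and the old methylene, and it is drawn with a defined configuration. O4 has lost its carbon partner. C5 is the central carbon of an allene, with C3 keeping its hydrogen and C9 as the methylene end.

Barriers from the reactant at its lowest located minimum, in electronic energy, in the gas phase, on geometries optimised at B3LYP-D3(BJ)/def2-SVP. From B3LYP/def2-SVP to B3LYP-D3(BJ)/def2-SVP this step's barrier goes from 25.0 kcal/mol to 21.4 kcal/mol: by -3.6 kcal/mol. That move has a median of -2.3 kcal/mol in its class (65 steps computed alike) and runs from -4.0 kcal/mol to -0.8 kcal/mol in eight of ten: this step lies inside that span. In eight of ten or more of these steps the class's median, added to the barrier at B3LYP/def2-SVP, gave the barrier at B3LYP-D3(BJ)/def2-SVP to within 1.7 kcal/mol: on a next step of the class computed alike allow for that much. For this step the sum is 22.7 kcal/mol and the barrier at B3LYP-D3(BJ)/def2-SVP 21.4 kcal/mol: 1.3 kcal/mol apart, within the allowance; without the median added the miss is 3.6 kcal/mol; this step is one of the 65 steps counted.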